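Let us begin at the reactant end of the path, where every bond still stands as drawn and you have the two molecules in front of you. Here is the whole reaction, with numbers on the reacting atoms: `C[Si](C)(C)[N:3]=[N+:9]=[N-:2].COCC[C:4]#[CH:5]>>COCC[c:4]1[n:3]([Si](C)(C)C)[n:9][n:2][cH:5]1`. As drawn, from left to right, this step is a 1,3-dipolar cycloaddition of an azide to an alkyne.

Read the left side atom by atom. In the azide a chain of three nitrogens runs N3, N9, N2. N3 carries the silicon with its three methyl groups, N9 bears the formal positive charge and N2 the formal negative charge. In the alkyne, C4 and C5 are joined by a triple bond. C4 carries the chain that ends in the methoxy group, and C5 carries its one hydrogen.

Now read the right side. The silicon is still bonded to N3, the chain to C4 and the hydrogen to C5. Count the atoms on each side and you find the same set, so nothing leaves either molecule; the two simply join. What is new are two bonds: N3-C4 forms and N2-C5 forms. With them N3, N9, N2, C5 and C4 close a ring of five atoms, and N9 stands between N3 and N2 inside that ring. The methyl groups on silicon and the methoxy chain stand outside the reacting atoms. Keep these labels in view, because we use them all the way along.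

You need two conventions for what comes next. Here the level is B3LYP-D3(BJ)/def2-SVP in the gas phase, energies are told in electronic energy and a barrier is measured from the complex of the two partners, save where something else is named. Further, by bond order is meant the Wiberg bond order in the IAO basis, by charge the IAO charge. Along the path the bonds change in one stage.

Where does the transition state lie? The transition state is reached at 32% of the stretch of the path in which the bonds change. How far have the two forming bonds come there? Early or late is judged here by the bond orders: on average the two forming bonds have come 25% of their way at the transition state (early under 40%, late over 60%), which makes it early; the place on the way, in per cent of the stretch, is a second measure. What do N3-C4 and N2-C5 look like at that spot? At 32% of the stretch of the path in which the bonds change, the electronic energy at B3LYP-D3(BJ)/def2-SVP in the gas phase is 23.5 kcal/mol above the complex of the two partners, with N3-C4 at 2.20 Å (bond order 0.29), N2-C5 at 2.08 Å (0.36).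

How high is the barrier? The calculation gives a barrier of 23.5 kcal/mol at B3LYP-D3(BJ)/def2-SVP in the gas phase, in electronic energy, above the complex of the two partners. Beside it stands a barrier of 27.0 kcal/mol at ωB97M-V/def2-TZVP//B3LYP-D3(BJ)/def2-SVP in the gas phase, in electronic energy, above the complex of the two partners.

Where do N3-C4 and N2-C5 stand once you go on past the transition state? At 99% of the stretch of the path in which the bonds change, the electronic energy at B3LYP-D3(BJ)/def2-SVP in the gas phase is 47.0 kcal/mol below the complex of the two partners, with N3-C4 at 1.47 Å (bond order 1.17), N2-C5 at 1.40 Å (1.28). At 99% of that stretch the path is not yet at its end: the energy there lies 11.6 kcal/mol above the minimum at the product end of the path. The step as a whole comes out with a -58.6 kcal/mol reaction energy at B3LYP-D3(BJ)/def2-SVP in the gas phase, in electronic energy, between the minima at the two ends of the path.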